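Take the step as drawn: `c1c2[nH]c(c(c2ccc1)[CH:8]=[O:7])Cc1c2c(cccc2)n(c1)C.C([OH:3])([C@@H]1CCC[N:10]1/[CH:4]=[CH:1]\C)=O>>C1/[N+:10]([C@H](C([O-:3])=O)CC1)=[CH:4]\[C@H:1](C)[C@H:8](c1c([nH]c2c1cccc2)Cc1cn(C)c2ccccc12)[OH:7]`. What happens here is an addition of a proline enamine to an aldehyde.

What is bonded to the reacting atoms? C8 is an aldehyde carbon on an indole ring, and it carries O7. C1 bears a methyl group and is double-bonded to C4, and C4 is bonded to N10, the ring nitrogen of proline. The carboxylic acid group of that proline holds O3, with H3 on it. Between the two sides of the drawing, C8-C1 forms, O7-H3 forms and H3-O3 breaks. C4-C1 becomes a single bond, N10-C4 becomes a double bond and C8-O7 becomes a single bond. The product carries a positive charge on N10 and a negative charge on O3.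

What has to be known before anyone quotes "the barrier"? Which kind of energy is meant, and counted from what? The convention comes in here: gas-phase electronic energy is meant, counted from the isolated molecules, except where stated. Both geometries and energies were obtained with OrbMol v2 (a neural network potential).

How high is the saddle point in those terms? This step shows a 7.6 kcal/mol barrier, in electronic energy, above the separated molecules. The barrier comes from a single initial conformer.

Can that number be trusted as the only answer? What happens to it when the kind of energy changes? The barrier from the isolated molecules climbs by 15.2 kcal/mol once free energy (low modes treated after Grimme, 1 atm and 298 K) is used instead of electronic energy. The treatment of low modes after Grimme places the entropy of each vibration between that of a harmonic oscillator and that of a free rotor, closer to the rotor the softer the vibration, while zero-point energy and enthalpy stay harmonic. The saddle point now stands at a 22.8 kcal/mol barrier, in free energy, above the separated molecules.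

And the zero of the count? Two partners can be counted as apart, or as the pair that they form. Counting from the complex of both partners instead of the separated molecules adds 11.5 kcal/mol to the electronic barrier. This step shows a 19.1 kcal/mol barrier, in electronic energy, above the partners' complex. Beside it stands a 19.1 kcal/mol barrier, in free energy, above the complex of the two partners.

Where does the step lead? The step has a reaction energy of 8.5 kcal/mol, in electronic energy, between the path's two minima (counted from the reactants' complex, not from the separated molecules). The potential approximates ωB97M-V with def2-TZVPD. To match DFT on steps of this kind, the energy of the saddle point was lowered by three tenths of a kcal/mol. Electronic energies hold no zero-point energy, while a hydrogen moves in this step.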